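The step as drawn: `COC[N:3]=[N+:9]=[N-:6].FC(F)(F)C[C:4]#[CH:7]>>COC[n:3]1[n:9][n:6][c:4](CC(F)(F)F)[cH:7]1`. As drawn, from left to right, this step is a 1,3-dipolar cycloaddition of an azide to an alkyne.

In the azide `COC[N:3]=[N+:9]=[N-:6]`, a methoxymethyl group sits on N3, the nitrogen at the carbon-bearing end of the azide chain. N9, in the middle of the chain, carries the formal plus charge, and N6, at the bare end, carries the formal minus charge. In the alkyne `[CH:7]#[C:4]CC(F)(F)F`, C7 is the terminal carbon and bears a hydrogen, while C4 bears a methylene group that leads on to a trifluoromethyl group. On the right stands one molecule, `COC[n:3]1[cH:7][c:4](CC(F)(F)F)[n:6][n:9]1`, a triazole: a five-membered ring of three nitrogens and two carbons, with no formal charges drawn. N3-C7 forms between the substituted end of the azide and the hydrogen-bearing carbon of the alkyne. N6-C4 forms between the bare end of the azide and the alkyne carbon with the side chain. No bond breaks as drawn. C7-C4 is a triple bond on the left and N9-N6 a double bond on the left, and both are ring bonds on the right. In the product, C7 stands between N3 and C4, with the methoxymethyl group and the trifluoroethyl side chain on the two ring atoms flanking it.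

In this class two molecules become one; both reaction energies are differences between the separate, relaxed molecules of the two sides, product side less reactant side; the geometries, the harmonic frequencies and the energies all come from one level, B3LYP-D3(BJ)/def2-SVP in the gas phase. The electronic reaction energy of this step, -77.1 kcal/mol, becomes -72.2 kcal/mol with zero-point energy: the correction amounts to +4.9 kcal/mol. The correction is a change in zero-point energy, the energy that every vibration keeps even at absolute zero: one molecule made from two has more vibrations than the two had together. Whatever the class, over 22,029 computed steps in which two molecules become one, the largest with 28 non-hydrogen atoms, the corrections centre on a median of +4.5 kcal/mol, with four in five between +3.4 kcal/mol and +5.6 kcal/mol; a step of an unknown class can go by this: add 4.5 kcal/mol to its electronic reaction energy, give or take 1.1 kcal/mol. That margin comes from the classes counted, most of them cycloadditions, and holds less often outside them. Set apart as this class, 427 counted steps show a median correction of +4.9 kcal/mol, with +4.3 kcal/mol to +5.3 kcal/mol for four in five; the step told here stands inside that range. The reaction energy with zero-point energy of a further step of this class is estimated by its electronic reaction energy plus 4.9 kcal/mol, the margin being 0.6 kcal/mol, that range's farthest reach from its median; a margin here is on the correction alone, not on the reaction energy's own accuracy. The coarser rule, worked on this step, gives -72.6 kcal/mol where the calculation has -72.2 kcal/mol: 0.4 kcal/mol apart, inside the coarser rule's margin of 1.1 kcal/mol. With the class's median, -77.1 kcal/mol plus 4.9 kcal/mol, the estimate for this step, -72.2 kcal/mol, meets the computed value to the tenth; the nearer estimate is the class's.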